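`C=[CH:6][C:2](C)(OC[CH:8]=[O:5])[OH:7]`

Bonds to make and break: C8-C6, O5-H7, C2-C6 and O7-H7, all in this one step: `C=[CH:6][C:2](C)(OC[CH:8]=[O:5])[OH:7]>>C=[CH:6][CH:8](CO[C:2](C)=[O:7])[OH:5]`. A class here gathers steps in which the same bonds change; in this step a carbon-carbon bond forms, a hydrogen-oxygen bond forms, a carbon-carbon bond breaks, a hydrogen-oxygen bond breaks, a carbon-oxygen single bond becomes a double bond and a carbon-oxygen double bond becomes a single bond; its fellow members are steps that start from one molecule, from two public data sets, recomputed here. For the class it counts which bonds change and which of them share an atom, nothing else in the molecule; no member has more than 10 non-hydrogen atoms.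

Note to self, the reactant first. It is an open chain built around C2, a carbon with four groups on it: a methyl group, the hydroxyl oxygen O7 with its hydrogen H7, a vinyl group attached through C6, and an ether oxygen. That ether oxygen leads through a methylene carbon to C8, an aldehyde carbon with one hydrogen and a double bond to O5. Now the changes. C2-C6 breaks and C8-C6 forms, which hands the vinyl group from C2 to C8. O7-H7 breaks and O5-H7 forms, which hands H7 from O7 to O5. C2-O7 rises to a double bond, and C8-O5 drops to a single bond. At the saddle point the reacting atoms C2, C6, C8, O5, H7 and O7 form a ring of six atoms. The product is an ester with an alcohol carbon in its chain: C2 is now a carbonyl carbon bearing the methyl group and the ether oxygen, and C8 bears the vinyl group, the hydroxyl group and its hydrogen.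

Measured from the minimum at the reactant end of the path, the two barriers share one level, B3LYP-D3(BJ)/def2-SVP in the gas phase, which also gave geometries and harmonic frequencies; in this class one molecule passes through the saddle point. Zero-point energy is what a molecule's vibrations keep at absolute zero; a barrier takes in its change from starting point to saddle point. This step's barrier: 41.9 kcal/mol in electronic energy, 39.4 kcal/mol with zero-point energy; the correction is -2.5 kcal/mol. -3.3 kcal/mol is the median correction over 162 of the class's steps, and -4.6 kcal/mol to -2.2 kcal/mol holds four in five of them; the step told here lies inside that range. The rule to carry over: electronic barrier less 3.3 kcal/mol gives the barrier with zero-point energy, within 1.3 kcal/mol for at least four in five counted steps. The rule's answer for this step is 38.6 kcal/mol, the calculated barrier 39.4 kcal/mol; they part by 0.8 kcal/mol: inside the margin.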